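`O=[C:6]1[CH2:3][C:5](c2ccccn2)=[C:4](C(F)(F)F)[CH2:9][O:2]1`

Start with what sits where. The pyridyl ring is on C5 and the trifluoromethyl group is on C4, the two carbons of the ring double bond. C3 and C9 are methylene carbons, one on each side of that double bond. C3 is joined to the carbonyl carbon C6, and C9 is joined to the ring oxygen O2.

Written out, the step is `O=[C:6]1[CH2:3][C:5](c2ccccn2)=[C:4](C(F)(F)F)[CH2:9][O:2]1>>O=[C:6]=[O:2].FC(F)(F)[C:4]([C:5](c1ccccn1)=[CH2:3])=[CH2:9]`.

The step drawn here, read from left to right, is a retro-hetero-Diels-Alder loss of carbon dioxide from a 3,6-dihydro-2-pyranone to a diene.

C3-C6 and C9-O2 break. C3-C5 and C4-C9 rise to double bonds, C5-C4 drops to a single bond, and O2-C6 rises to a double bond.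

The forecaster reasoned that a single pericyclic transition state would carry the whole change, with no intermediate on the way. It thought the barrier would be set by carbon dioxide, which it mistook for a poor leaving fragment (carbon dioxide is in fact a good one), and the ring should have just one alkene to feed the new pi system. The pyridyl ring on C5 should lower the barrier somewhat by conjugating with the growing diene. The forecaster judged the height from the cost of breaking two sigma bonds set against the gain of the two new pi bonds.

C3-C6 was expected to break ahead of C9-O2. Negative charge on C3 would be spread over C3, C5 and C4 and helped by the trifluoromethyl group and the pyridyl ring, and C6 would become an acylium-like carbon helped by O2. Stretching C9-O2 first would put cationic character next to C4, which the forecaster thought unfavourable.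

A strongly exothermic step should place the transition state somewhat before the midpoint, but the forecaster judged that two breaking bonds and a ring that must flatten would keep it central.

Now to the path: the level is B3LYP-D3(BJ)/def2-SVP in the gas phase and the energies are given in electronic energy, unless something else is named; a barrier is counted from the minimum at the reactant end of the path. By bond order is meant the Wiberg bond order in the IAO basis.

Take the two breaking bonds, C3-C6 and C9-O2, on the way up: 25% into the stretch of the path in which the bonds change, the electronic energy at B3LYP-D3(BJ)/def2-SVP in the gas phase stands at 27.9 kcal/mol above the minimum at the reactant end of the path; C3-C6 is 1.57 Å long (bond order 0.88), C9-O2 is 1.90 Å long (0.65).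

Where does the transition state lie? The transition state comes at 52% of the stretch of the path in which the bonds change. The blind forecast that the transition state would be central holds: judged by how far the bond changes have come, the transition state is central.

How high is the top? The climb comes out as a barrier of 37.3 kcal/mol in electronic energy above the minimum at the reactant end of the path at B3LYP-D3(BJ)/def2-SVP in the gas phase. Beside it stands a barrier of 43.2 kcal/mol in electronic energy above the minimum at the reactant end of the path at ωB97M-V/def2-TZVP//B3LYP-D3(BJ)/def2-SVP in the gas phase. On the height of the climb, the blind forecast of 41.0 kcal/mol for the barrier in electronic energy above the minimum at the reactant end of the path at B3LYP-D3(BJ)/def2-SVP in the gas phase came out 3.7 kcal/mol too high.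

Do the two bonds change together or one after the other? The blind forecast that C3-C6 would change before C9-O2 along the path does not hold: along the path C3-C6 lags behind C9-O2. C9-O2 reaches half of its change at 39% of the stretch of the path in which the bonds change, while C3-C6 reaches half of its change at 61% of that stretch. C9-O2 is further along than C3-C6 at the transition state.

How many stages are there? The blind forecast that the path would run in one stage holds: the path has a single stage.

On the way down, watch C3-C6 and C9-O2 again: 74% into the stretch of the path in which the bonds change, the electronic energy at B3LYP-D3(BJ)/def2-SVP in the gas phase stands at 30.4 kcal/mol above the minimum at the reactant end of the path; C3-C6 is 2.02 Å long (bond order 0.29), C9-O2 is 2.36 Å long (0.08).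

The point at 74% of that stretch is not the path's end: its energy stands 33.5 kcal/mol above the minimum at the product end of the path.

The calculation gives a -3.1 kcal/mol reaction energy in electronic energy between the minima at the two ends of the path at B3LYP-D3(BJ)/def2-SVP in the gas phase. At this level and between these minima, the step is less exothermic than the forecaster expected.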